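Start with the groups on and next to the reacting atoms in `C/[N:5]=[C:9](\C)[O:4][c:6]1cccc(C(=O)C(F)(F)F)c1>>C[N:5]([C:9](C)=[O:4])[c:6]1cccc(C(=O)C(F)(F)F)c1`. The step drawn here, read from left to right, is a Chapman rearrangement. What do you find at N5 on the left? A methyl group, and a double bond to C9. And at C9? A second methyl group and O4, which links C9 to C6. C6 is a carbon of a benzene ring, and both ring neighbours of C6 carry hydrogen. Where is the ring's other substituent? It stands meta to C6: a trifluoroacetyl group, that is, a ketone carbonyl bearing a trifluoromethyl group. You are looking at an aryl imidate, with oxygen between the ring and the carbon of the carbon-nitrogen double bond. Now turn to the right-hand side. What is that molecule? It is an amide: N5 carries three carbons, namely its methyl group, the ring carbon C6 and the carbonyl carbon C9, and C9 keeps its methyl group as part of an acetyl group. What is new on the product side? The C6-N5 bond forms, and it joins the ring directly to nitrogen. What is gone? The C6-O4 bond breaks. C6 passes from O4 to N5. What of the two bonds at C9? O4-C9 rises to a double bond, and C9-N5 drops to a single bond. The imidate's carbon-nitrogen double bond has become the amide's carbonyl group.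
Each reaction energy is taken between the reactant and the product, each at its lowest located minimum; all energies are electronic energies in the gas phase; one set of geometries, optimised at B3LYP-D3(BJ)/def2-SVP, serves both levels. From B3LYP-D3(BJ)/def2-SVP to B3LYP-D3(BJ)/def2-TZVP this step's reaction energy goes from -19.3 kcal/mol to -19.1 kcal/mol; that is a shift of +0.2 kcal/mol. Among the 151 steps counted for this class, the shift has its median at +1.0 kcal/mol; +0.2 kcal/mol to +1.6 kcal/mol holds eight of ten; among those counted, this step lies at the lower end of that span. As to a further step of the class, add 1.0 kcal/mol to the value at B3LYP-D3(BJ)/def2-SVP, and the result estimates its reaction energy at B3LYP-D3(BJ)/def2-TZVP, give or take 0.8 kcal/mol, that span's farthest reach from its median; such a margin covers the move from one level to the other and says nothing of the error left at the second. For this step the rule yields -19.3 kcal/mol plus 1.0 kcal/mol, that is -18.3 kcal/mol, where B3LYP-D3(BJ)/def2-TZVP gives -19.1 kcal/mol; the difference, 0.8 kcal/mol, is inside the margin.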